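For the step `C(Nc1c(C(O)=O)ccc(c1)Cl)(c1ccc2C(=O)N(C(=O)c2c1)[c:6]1[cH:2][cH:3]ccc1C(O)=O)=O.F[C:9](F)F>>c1cc(cc2c1C(=O)N(C2=O)[C:6]1[C@H:2]([CH:3]=CC=C1C(=O)O)[C:9](F)(F)F)C(=O)Nc1c(ccc(c1)Cl)C(O)=O`, how high is the barrier and how long is C2-C9 at the saddle point?

On seeing the structures the forecaster pictured a very reactive electrophilic trifluoromethyl radical meeting an aromatic ring. The forecaster reasoned that the attack on C2 would leave a cyclohexadienyl radical delocalized over C6, C3 and the ring carbon para to C2. It argued that the addition should be clearly exothermic because a strong carbon-carbon bond would form. The forecaster concluded that the transition state should be early, with a low barrier and a long forming bond.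

The forecaster judged that the ortho carboxyl group would twist the imide ring well out of the plane of the aryl ring. It expected the imide to act mainly as an inductive acceptor, with slight help for the developing radical from its nitrogen. It thought the carboxyl-bearing carbon would lie at a spin node, so the acid group should mostly withdraw electron density from the ring. It reasoned that this withdrawal should disfavour the electrophilic radical and raise the barrier a little relative to benzene. The neighbouring imide should hinder the approach to C2 only mildly. The forecaster assumed that dispersion attraction might offset part of the barrier, but it still expected a positive value. The forecaster inferred that an early transition state would leave C2-C9 far longer than the final bond.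

In kind, the step is an addition of a small carbon radical to a carbon of a six-membered aromatic ring.

As drawn, C6 carries the imide nitrogen, and C2 is the ring carbon next to it that bears a hydrogen. C9 is the radical carbon with its three fluorine atoms. C2-C9 forms in this step. In the product, C2 is a saturated ring carbon bonded to C9, C6 and C3.

Behind the energies and structures stands OrbMol v2, a neural network potential. Gas-phase electronic energy is meant, measured from the separated molecules.

The climb to the transition state comes out as a barrier of 3.3 kcal/mol. The blind forecast of 4.5 kcal/mol for the barrier lies 1.2 kcal/mol over the calculated value. The step as a whole has a reaction energy of -23.4 kcal/mol between the isolated, relaxed molecules of both sides. One starting conformer stands behind the barrier.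

For the ring around C2, the calculation finds C6-C2 measuring 1.39 Å at the reactant end of the path and C2-C3 at 1.39 Å at the reactant end. Then come C6-C2 at 1.41 Å at the saddle and C2-C3 at 1.41 Å in the transition structure. Subsequently the ring shows C6-C2 measuring 1.51 Å at the product end and C2-C3 at 1.50 Å at the path's end.

The new bond appears with a C2-C9 separation of 1.54 Å at the product end and C2-C9 at 2.17 Å at the saddle. The forecast of 2.32 Å for C2-C9 is 0.15 Å longer than the calculated value. The potential was fitted to ωB97M-V/def2-TZVPD. One shift fitted to DFT on steps of this kind raised the energy of the separated reactants by four tenths of a kcal/mol.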